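In `O=[N+]([O-])c1ccc(C[CH2:9][C:8](=O)[CH:4]=[N+:7]=[N-:5])cc1>>[N:5]#[N:7].O=[N+]([O-])c1ccc(C[CH2:9][CH:4]=[C:8]=O)cc1`, three bonds are the ones to look for: C9-C4 forms, C9-C8 breaks and C4-N7 breaks. As drawn, from left to right, this step is a Wolff rearrangement. The reactant, `[N-:5]=[N+:7]=[CH:4][C:8](=O)[CH2:9]Cc1ccc([N+](=O)[O-])cc1`, is a diazo ketone at the end of a chain on a benzene ring. The ring carries a nitro group and, para to it, a two-carbon chain whose outer methylene carbon is C9. C8 is the ketone carbon. C4 is the diazo carbon and bears one hydrogen. The diazo group runs from C4 through N7 to N5, with a formal plus charge on N7 and a formal minus charge on N5. Along the carbon chain of the reactant, the atoms stand in the sequence C9, C8, C4. The product side holds two molecules. One is `[N:5]#[N:7]`, the nitrogen molecule, built from N7 and N5 alone. Its N7-N5 bond is drawn as a triple bond, where the diazo group has a double bond, and the formal charges on these two atoms are gone. The other is `O=[C:8]=[CH:4][CH2:9]Cc1ccc([N+](=O)[O-])cc1`, a ketene that carries the same para-nitrophenyl group on its chain. Along this chain the sequence reads C9, C4, C8, with C8 at the end. C8-C4 rises to a double bond, and C8 has a double bond to oxygen as well. C4 now has C9, C8 and its hydrogen as its neighbours. The two reaction energies told here are taken between the separate, relaxed molecules of the two sides, as the product side's energy less the reactant side's; in this class one molecule becomes two; the level is B3LYP-D3(BJ)/def2-SVP in the gas phase, for geometries and harmonic frequencies too. This step has an electronic reaction energy of -20.5 kcal/mol; with zero-point energy it stands at -23.4 kcal/mol: a correction of -2.9 kcal/mol. The correction is a change in zero-point energy, the energy that every vibration keeps even at absolute zero: where one molecule splits, some of its vibrations turn into translation and rotation of the two parts, which takes from the product side's zero-point energy. Across all classes, over 8,144 computed steps in which one molecule becomes two (none larger than 24 non-hydrogen atoms), the median of the corrections is -3.8 kcal/mol and four in five fall between -5.0 kcal/mol and -2.4 kcal/mol; so a step of no known class is estimated by its electronic reaction energy less 3.8 kcal/mol, with 1.4 kcal/mol as the margin. Counting this class alone, 110 steps give a median correction of -2.9 kcal/mol, four in five between -3.0 kcal/mol and -2.7 kcal/mol; the step told here stands inside that range. For a further step of the class: take 2.9 kcal/mol off its electronic reaction energy to obtain the one with zero-point energy; margin 0.2 kcal/mol, as far as that range reaches from the median; a margin here is on the correction alone, not on the reaction energy's own accuracy. Here the rule by the count of molecules yields -24.3 kcal/mol and the calculation -23.4 kcal/mol: a gap of 0.9 kcal/mol, inside that rule's margin of 1.4 kcal/mol. The class's rule on this step: -20.5 kcal/mol less 2.9 kcal/mol gives -23.4 kcal/mol, which is the computed value to the tenth; here the class's rule comes nearer. On the same geometries the more reliable ωB97M-V/def2-TZVP gives this step an electronic reaction energy of -31.7 kcal/mol.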